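Put a phenylthio group on an alkene carbon where an isopropoxy group stood: what does that one change do to the barrier of this ring closure, and to the transition state?

Start with the drawing of the phenylthio member: `C=C[C:3]([CH:9]=[CH2:2])=[O:8].c1ccc(S[CH:6]=[CH2:7])cc1>>C=C[C:3]1=[CH:9][CH2:2][CH2:7][C@@H:6](Sc2ccccc2)[O:8]1`. You have `C=C[C:3](=[O:8])[CH:9]=[CH2:2]`, which offers the four atoms O8, C3, C9 and C2, and `[CH2:7]=[CH:6]Sc1ccccc1`, which offers C6 and C7. The isopropoxy member is the same reaction with `[CH2:7]=[CH:6]OC(C)C` as the partner. Two bonds form, C2-C7 and O8-C6, and a ring of six atoms closes: O8, C3, C9, C2, C7, C6. You can read the rest off the drawing: C3-O8 drops to a single bond, C2-C9 drops to a single bond, C7-C6 drops to a single bond, and C9-C3 rises to a double bond.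

Where does the varied group sit? On C6, an atom that gains a bond, the one to O8. C7, its neighbour, gains the other new bond. You now have two open questions. How high is the barrier in each member? And what do the two new bonds look like at each transition state?

Take the energy. Here is the convention: here the level is ωB97M-V/def2-TZVP//B3LYP-D3(BJ)/def2-SVP in the gas phase, energies are told in electronic energy and a barrier is measured from the separated molecules, save where something else is named. In the calculation, going from the isopropoxy member to the phenylthio member raises the barrier in electronic energy above the separated molecules at ωB97M-V/def2-TZVP//B3LYP-D3(BJ)/def2-SVP in the gas phase by 1.7 kcal/mol, from 12.9 kcal/mol to 14.6 kcal/mol. You can read the same comparison with the method that supplied the geometries: the barrier in electronic energy above the separated molecules at B3LYP-D3(BJ)/def2-SVP in the gas phase for the isopropoxy member, 6.0 kcal/mol, and that for the phenylthio member, 5.9 kcal/mol, are about the same.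

Now the transition states, and the bond on the carbon you changed. How long is O8-C6 at the saddle point? O8-C6 at the transition state of the isopropoxy member, 2.51 Å, is shorter than that bond at the transition state of the phenylthio member, 2.73 Å. And the neighbouring bond? C2-C7 at the transition state of the phenylthio member, 1.88 Å, is shorter than that bond at the transition state of the isopropoxy member, 1.96 Å.

How far has each bond come? For that you need bond orders, and bond orders are Wiberg bond orders in the IAO basis, at B3LYP-D3(BJ)/def2-SVP. At the transition state of the phenylthio member, C2-C7 is further along than O8-C6, and C2-C7 is further along than O8-C6 at the transition state of the isopropoxy member. What about the two forming bonds as a pair? The mean share of their change in bond order that the two forming bonds have made at the transition state of the isopropoxy member, 33%, and that at the transition state of the phenylthio member, 34%, are about the same. How evenly do they change? The synchronicity at the transition state of the isopropoxy member, 0.47, is larger than that at the transition state of the phenylthio member, 0.34. And where on the path do these saddle points lie? The transition state is early in both members.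

Where does each step end? The closed rings are `C=CC1=CCC[C@@H](Sc2ccccc2)O1` and `C=CC1=CCC[C@@H](OC(C)C)O1`. The reaction energy in electronic energy between the separate, relaxed molecules of the two sides at ωB97M-V/def2-TZVP//B3LYP-D3(BJ)/def2-SVP in the gas phase for the phenylthio member, -33.4 kcal/mol, is higher than that for the isopropoxy member, -37.4 kcal/mol.

One last look at the two structures. Does the C2-C7 distance at the transition state go along with the barrier in this pair?

In this pair the lower barrier in electronic energy above the separated molecules at ωB97M-V/def2-TZVP//B3LYP-D3(BJ)/def2-SVP in the gas phase goes with the longer C2-C7 distance at the transition state.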